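`c1c2c(occ([CH:9]=[O:4])c2=O)ccc1-c1ccccc1.N1(C(C)=C(N([C:5]1)C)C)C.CO`

The bonds to be made and broken are read from the labels on C9-C5 and O4-C9 in the reaction as drawn: `c1c2c(occ([CH:9]=[O:4])c2=O)ccc1-c1ccccc1.N1(C(C)=C(N([C:5]1)C)C)C.CO>>c1(ccccc1)-c1cc2c(=O)c(coc2cc1)[C@H:9]([c:5]1n(c(C)c([n+]1C)C)C)[O-:4].CO`. The change drawn is an addition of an N-heterocyclic carbene to an aldehyde, with methanol beside the oxygen. C9-C5 forms, and the drawing has no bond that breaks. O4-C9 turns into a single bond.

C9 is the aldehyde carbon of the substrate: it carries O4 and a hydrogen, and it stands on a ring carbon next to the ring ketone. That ring is six-membered, holds one oxygen and is fused to a benzene ring that bears a phenyl group. The tetramethylimidazolylidene is a five-membered ring with two nitrogens. C5 is bonded to those two nitrogens and to nothing else, and each nitrogen carries a methyl group. In the product C5 and C9 are bonded, O4 carries a formal negative charge and a ring nitrogen a formal positive one. The methanol is drawn alike on both sides.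

How close do C9 and C5 come at the transition state? The optimised structure shows C9-C5 measuring 2.26 Å in the transition state, beside C9-C5 measuring 1.53 Å at the product end of the path. GFN2-xTB gave the bond orders, of Wiberg's kind. How much of a bond does C9-C5 have at that saddle point, and what has become of O4-C9? The calculation returns C9-C5 with a bond order of 0.29 at the saddle point and O4-C9 with a bond order of 1.64.

How high does the barrier lie, and where does the step finish in energy? Both geometries and energies were obtained with a neural network potential named OrbMol v2. The potential approximates ωB97M-V with def2-TZVPD. A small network taught on like steps at the potential's target DFT level adjusted the electronic energies and left the geometries unchanged. For the energies, counting starts at the minimum on the reactant side, in gas-phase electronic energy; at the reactant end the molecules form a single complex. This step has a barrier that comes to 6.6 kcal/mol. Next comes a reaction energy of -9.8 kcal/mol from one end of the path to the other, where the products stay together as one complex. One conformer and arrangement of the partners was followed, and a lower one is not ruled out. The drawing leaves out a hydrogen bond from a hydroxyl hydrogen of the methanol to O4, present at all three points.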